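Take a look at this reaction with me: `[CH:8]#[N+:6][NH-:1].C[Si](C)(C)CC[C:4]#[CH:7]>>C[Si](C)(C)CC[c:4]1[cH:8][n:6][nH:1][cH:7]1`. The forecaster pictured a small and highly reactive molecule with no substituents adding across a triple bond.

The step drawn here, read from left to right, is a 1,3-dipolar cycloaddition of a nitrile imine to an alkyne. To fix the names, partner A is `[CH:8]#[N+:6][NH-:1]`, which bears N1, N6 and C8, and partner B is `[CH:7]#[C:4]CC[Si](C)(C)C`, which bears C4 and C7. You can read the rest off the drawing. C4 carries the chain with the trimethylsilyl group, and C7 is the terminal alkyne carbon with its hydrogen. Two bonds must form, C8-C4 and N1-C7. The five-membered ring of the product holds C4, C7, C8, N1 and N6.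

What would you reason from these structures alone? The forecaster reasoned that the bare partner A should have a narrow frontier-orbital gap, and it expected a low barrier from that. It thought the chain on C4 would be a weak donor that should push the larger nucleophilic coefficient of partner B onto C7. It argued that C8 should be the more electrophilic end of partner A. It inferred that joining C8 to C4 and N1 to C7 would give a slightly poorer electronic match. It expected the barrier to stay low all the same.

What about the look of the transition state? The forecaster expected a strongly exothermic step because two pi bonds would be traded for two sigma bonds. It concluded that such a step with a low barrier should have an early transition state with both forming bonds long. It judged that the mismatch should leave C8-C4 only slightly shorter than N1-C7.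

Now turn to the calculation. What does the path look like? The path has a single stage, and its saddle point carries a single imaginary frequency of 414i cm-1. In that motion, of the stretching of the two forming bonds in the imaginary mode, C8-C4 makes up 68%, and of the stretching of the two forming bonds in the imaginary mode, N1-C7 makes up 32%.

How long is the new carbon-carbon contact? The optimised structure has C8-C4 at 2.31 Å at the transition state. The forecast of 2.25 Å for C8-C4 proved 0.06 Å too short, which counts as a hit. And the contact to nitrogen? Here you find N1-C7 at 2.41 Å. The forecast of 2.35 Å for N1-C7 proved 0.06 Å too short, which counts as a hit. For comparison, the finished ring has C8-C4 at 1.42 Å at the product end of the path and N1-C7 at 1.36 Å.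

How far have these bonds come? One definition is needed here: by bond order is meant the Wiberg bond order in the IAO basis, by charge the IAO charge, at B3LYP-D3(BJ)/def2-SVP. C8-C4 has covered 18% of the way to its product bond order at the transition state, and N1-C7 has covered 16% of the way to its product bond order. The two forming bonds have made 17% of their change in bond order on average. The blind forecast that the transition state would be early holds: the transition state is early.

What of the bonds already present in the reactants? The computed structure carries an N6-N1 bond order of 1.49 at the transition state, a C8-N6 bond order of 2.13 and a C4-C7 bond order of 2.62. Does charge pass between the partners? Partner A has given up 0.03 e of charge at the transition state, and partner B has taken up 0.03 e of charge at the transition state.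

Now the energies. Unless the sentence names something else, read every energy as electronic energy at ωB97M-V/def2-TZVP on geometries from B3LYP-D3(BJ)/def2-SVP in the gas phase and every barrier as measured from the separated molecules. For the whole step, the calculation arrives at a -110.2 kcal/mol reaction energy in electronic energy between the separate, relaxed molecules of the two sides at ωB97M-V/def2-TZVP//B3LYP-D3(BJ)/def2-SVP in the gas phase. How is the climb to the saddle point built up? The 11.1 kcal/mol of electronic energy to distort partner A, the 6.3 kcal/mol of electronic energy to distort partner B and the electronic interaction energy of -11.5 kcal/mol between them add up to the barrier of 5.9 kcal/mol in electronic energy above the separated molecules at B3LYP-D3(BJ)/def2-SVP in the gas phase. And how high does it stand across the methods? The barrier in electronic energy above the separated molecules in the gas phase, always with the saddle point and the minima on both sides as optimised at B3LYP-D3(BJ)/def2-SVP, comes to 5.9 kcal/mol at B3LYP-D3(BJ)/def2-SVP, 4.5 kcal/mol at B3LYP-D3(BJ)/6-31G(d), 10.5 kcal/mol at M06-2X/def2-TZVP, 8.6 kcal/mol at ωB97X-D/def2-SVP and 9.3 kcal/mol at ωB97M-V/def2-TZVP. The blind forecast of 11.0 kcal/mol for the barrier in electronic energy above the separated molecules at ωB97M-V/def2-TZVP//B3LYP-D3(BJ)/def2-SVP in the gas phase proved 1.7 kcal/mol too high, which counts as a hit.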